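This discussion sets `C[C@:12]12[C@H]([CH2:3][O:10]1)[CH2:8]2>>C[C:12]1=[O+:10][CH-:3][C@@H]1[CH3:8]`, the first reaction, beside `C[O:7][C@H:9]1C[O:1][C@H:13]1C>>C[O:7][C@H:13](C)[C@H:9]1C[O:1]1`, the second reaction. Both drawings open on an oxetane, a four-membered ring that holds one oxygen atom, and both close on a ring that again holds oxygen. Everything said here of the structures is read from these drawings; every number comes from the calculation.

The reactant of the first reaction is a bicycle of five ring atoms, an oxetane and a cyclopropane fused along one shared carbon-carbon bond. One end of that shared bond is C12, which bears a methyl group and is also bonded to O10 and C8. The other end is an unlabelled methine carbon, bonded in turn to C3 and C8. C3 is a methylene carbon lying between that methine and O10, and C8 is the methylene carbon that completes the three-membered ring. Hydrogens sit on the methyl group, on the methine carbon and on the methylene carbons C3 and C8, and H3 is one of those on C3.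

Four bonds change in the drawing, two of which break. C3-H3 breaks and C8-H3 forms, which carries H3 across from the oxetane methylene to the methylene of the three-membered ring. C12-C8 breaks, and the three-membered ring opens. C12-O10 rises to a double bond. O10 keeps both of its neighbours, C12 and C3. The four-membered ring of C12, O10, C3 and the methine carbon remains in the product, and C8 now hangs from the methine carbon as a methyl group. The product therefore carries methyl groups on two adjacent ring carbons. It also carries a formal plus charge on O10 and a formal minus charge on C3.

Each barrier is counted from the minimum at the reactant end of the path; all stand at ωB97M-V/def2-TZVP on geometries from B3LYP-D3(BJ)/def2-SVP in the gas phase. A frequency calculation at B3LYP-D3(BJ)/def2-SVP gives the zero-point and thermal terms; the temperature is 298.15 K. The barrier of the first reaction, kind by kind, in kcal/mol: 85.8 (electronic energy), 81.0 (with zero-point energy), 81.2 (enthalpy), 80.7 (free energy, harmonic, 1 atm), 80.7 (free energy, low modes after Grimme, 1 M).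

The second reaction begins from a monocyclic oxetane, whose ring holds O1, C9, C13 and an unlabelled methylene carbon. C9 bears a methoxy group through O7, and C13 bears a methyl group. Hydrogens sit on the methoxy methyl group, on the methyl group at C13, on the ring methylene carbon, and on C9 and C13 themselves. All four bonds that change join oxygen to carbon. O7-C13 forms and C9-O1 forms, while O1-C13 breaks and O7-C9 breaks. C9 thus keeps one oxygen neighbour, with O1 in the place of O7. C13 likewise keeps one oxygen neighbour, with O7 in the place of O1. The product is an epoxide: C9, O1 and the methylene carbon make up a three-membered ring. C13 now stands outside that ring, bonded to C9 and bearing the methoxy group and the methyl group. The carbon chain from the ring methylene through C9 and C13 to the methyl group is the same on both sides of the drawing, and every hydrogen remains on the carbon that carried it.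

From electronic energy to free energy, the second reaction's barrier in kcal/mol reads 81.4 (electronic energy), 77.9 (zero-point energy added), 78.3 (enthalpy), 77.6 (free energy, harmonic, 1 atm), 77.4 (free energy, low modes after Grimme, 1 M). From 1 atm to 1 M neither free-energy barrier moves: in each reaction one species becomes one saddle point. What is left of the last step once the standard state is set aside, 0.0 in the first reaction and -0.2 kcal/mol in the second, is the low modes' treatment after Grimme.

The two drawings part in many respects. The first reaction starts from a fused bicycle that holds one oxygen atom, the second from a monocyclic molecule that holds two. In the first reaction a three-membered carbon ring opens and the four-membered ring remains; in the second the four-membered ring gives way to a three-membered ring. Formal charges appear in the first product, on two bonded ring atoms, and the second product is drawn neutral. A hydrogen changes carbons in the first drawing, and oxygen atoms change carbons in the second.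

Side by side, one or more of the bonds that form or break in the first reaction end at a hydrogen atom, in the second reaction none does; both start from one molecule and end as one; the two are paired because their electronic barriers lie within 5.0 kcal/mol, their heavy atoms within three, they share no molecule and are not of one class. The first reaction's barrier is the higher in both: by 4.4 kcal/mol in electronic energy and by 3.3 kcal/mol in free energy (low modes after Grimme, 1 M), a gap narrower by 1.1 kcal/mol. Zero-point energy changes the first reaction's barrier less the second's by -1.3, the step to enthalpy by -0.2, the step to free energy by +0.2 and the last step by +0.2 kcal/mol; a plus raises the first reaction's barrier against the second's. No other step moves the gap as far as zero-point energy does; among pairs of this kind (a hydrogen at the changing bonds in one reaction alone; both from one molecule to one) chosen as this one is, computed alike, in which one step leads at all, it is that step in 74 of every 100. Adding zero-point energy moves the first reaction's barrier by -4.8 and the second reaction's by -3.5 kcal/mol: the first reaction's step is the lower.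

The bond C3-H3 sits on the methylene carbon of the oxetane ring, between O10 and the methine carbon at the ring fusion of the bicyclic reactant. As drawn, the first reaction starts with eight bonds to hydrogen, the second with ten. Above 2,500 cm-1 the first reaction has eight modes in the reactant and seven at the saddle point, the second ten and ten; in both the first count equals the number of bonds to hydrogen atoms; the first reaction has one such mode fewer at its saddle point and one bond to hydrogen that breaks, C3-H3; the second reaction has none fewer and none that breaks. Of the two zero-point steps the modes above 2,500 cm-1 give -4.7 in the first reaction and +0.1 kcal/mol in the second, the lower in the first reaction; all other modes together give -0.1 in the first and -3.6 kcal/mol in the second. The zero-point step is the lower where a hydrogen is among the atoms whose bonds form or break, as in 79 of 100 pairs of this kind; here every pair of the kind is counted, whichever step leads, and only the two zero-point steps are compared. Stretches of bonds to hydrogen make up the modes above 2,500 cm-1; the first reaction's saddle point has one such stretch fewer than the reactant, that of the bond to hydrogen that breaks, and that stretch's zero-point energy comes off the barrier; the modes above 2,500 cm-1 put 4.8 kcal/mol between the two zero-point steps, and all other modes together close 3.5 kcal/mol of that gap again.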